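Take the reaction as drawn: `F[C:5]([CH:2]=[CH2:7])=[CH2:4].c1ccc([C:3](c2ccccc2)=[S:9])cc1>>F[C:5]1=[CH:2][CH2:7][C:3](c2ccccc2)(c2ccccc2)[S:9][CH2:4]1`. Which groups sit at the reacting atoms? In the diene, the fluorine stands on C5, and C5 is bonded to the methylene end C4. The other methylene end, C7, is bonded to C2, which carries a hydrogen and no fluorine. In the partner, C3 carries two phenyl rings and a double bond to S9.

What has to change? C7-C3 forms and C4-S9 forms: those are the two new bonds. C2-C5 rises to a double bond, C7-C2 drops to a single bond, C5-C4 drops to a single bond, and C3-S9 drops to a single bond. The drawn product holds a six-membered ring with sulfur in it.

The step drawn here, read from left to right, is a hetero-Diels-Alder reaction of a diene with a thiocarbonyl compound.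

So how high is the climb to the saddle point? From which point do you count it? And how far does the number move when you change the method? Take the height first.

What follows is electronic energy at ωB97M-V/def2-TZVP on geometries from B3LYP-D3(BJ)/def2-SVP in the gas phase, with each barrier counted from the separated molecules, wherever nothing else is named. For this saddle point the calculation gives a barrier of 17.6 kcal/mol in electronic energy above the separated molecules at ωB97M-V/def2-TZVP//B3LYP-D3(BJ)/def2-SVP in the gas phase.

Do the separated molecules have to be the zero? The two partners also form a complex, a minimum at the reactant end of the path. Start there and you meet a barrier of 21.1 kcal/mol in electronic energy above the complex of the two partners at ωB97M-V/def2-TZVP//B3LYP-D3(BJ)/def2-SVP in the gas phase.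

How far apart do those two zeros lie at the level of the geometry? Counted from the complex of the two partners the barrier in electronic energy at B3LYP-D3(BJ)/def2-SVP in the gas phase is 5.7 kcal/mol higher than counted from the separated molecules. One caution: in a basis of this size each partner borrows the other's basis functions once the two are close, which lowers the complex and the transition state by a few kcal/mol against the separated molecules (basis-set superposition).

Now what does a change of method do to the barrier? Keeping the structures of the saddle point and of the minima on both sides as B3LYP-D3(BJ)/def2-SVP gave them, the barrier in electronic energy above the separated molecules in the gas phase is 11.1 kcal/mol at B3LYP-D3(BJ)/def2-SVP, 15.2 kcal/mol at M06-2X/6-31G(d), 16.9 kcal/mol at M06-2X/def2-TZVP, 18.1 kcal/mol at ωB97X-D/6-311+G(d,p) and 17.6 kcal/mol at ωB97M-V/def2-TZVP.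

Take the shifts one at a time. With B3LYP-D3(BJ)/def2-SVP as the reference, M06-2X/6-31G(d)//B3LYP-D3(BJ)/def2-SVP gives a barrier, counted from the separated molecules, that is 4.1 kcal/mol higher, in electronic energy in the gas phase. Next, with B3LYP-D3(BJ)/def2-SVP as the reference, M06-2X/def2-TZVP//B3LYP-D3(BJ)/def2-SVP gives a barrier, counted from the separated molecules, that is 5.8 kcal/mol higher, in electronic energy in the gas phase. Then, with B3LYP-D3(BJ)/def2-SVP as the reference, ωB97X-D/6-311+G(d,p)//B3LYP-D3(BJ)/def2-SVP gives a barrier, counted from the separated molecules, that is 7.0 kcal/mol higher, in electronic energy in the gas phase.

And what about a surrounding medium? You have four continuum models to go through. The barrier, counted from the separated molecules, moves by 0.8 kcal/mol on the way from the gas phase into a conductor-like polarizable continuum model of acetonitrile, at B3LYP-D3(BJ)/def2-SVP, in electronic energy: the two values count as about the same. Next, the barrier, counted from the separated molecules, moves by 0.8 kcal/mol on the way from the gas phase into the SMD (solvation model based on density) continuum model of acetonitrile, at B3LYP-D3(BJ)/def2-SVP, in electronic energy: the two values count as about the same. Then, the barrier, counted from the separated molecules, moves by 0.4 kcal/mol on the way from the gas phase into a conductor-like polarizable continuum model of toluene, at B3LYP-D3(BJ)/def2-SVP, in electronic energy: the two values count as about the same. Finally, the barrier, counted from the separated molecules, rises by 1.3 kcal/mol on the way from the gas phase into the SMD (solvation model based on density) continuum model of toluene, at B3LYP-D3(BJ)/def2-SVP, in electronic energy.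

Where does the step lead? The path shows a reaction energy of -25.4 kcal/mol in electronic energy between the minima at the two ends of the path at B3LYP-D3(BJ)/def2-SVP in the gas phase. It also shows a reaction energy of -32.2 kcal/mol in electronic energy between the minima at the two ends of the path at ωB97M-V/def2-TZVP//B3LYP-D3(BJ)/def2-SVP in the gas phase.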